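Let us begin with what the forecaster can see: the drawn structures and the list of bonds that change, with no number from the calculation. We write the step on the board: `[C@H]1(O)[C@@H](O[C@@H]2C[C@](O[C@H]21)(C[C@@:6]([NH2+:5]CCC)([O-:4])OCC(F)(F)F)C(=O)O)n1cnc2c1ncnc2N.c1cc[c:10]([nH:2]c1)=[O:3]>>OC(=O)[C@@]1(O[C@@H]2[C@H](O[C@@H](n3c4ncnc(N)c4nc3)[C@@H]2O)C1)C[C@@:6]([NH:5]CCC)([OH:4])OCC(F)(F)F.c1c[c:10]([OH:3])[n:2]cc1`.

In kind, the step is a proton relay via 2-pyridone which converts a zwitterionic tetrahedral adduct into the neutral form.

Let us read the drawing. In the substrate N5 bears a positive charge and H5, O4 bears a negative charge, and both sit on C6, which also carries a trifluoroethoxy group. In the pyridone H2 sits on the ring nitrogen N2, and O3 is the carbonyl oxygen on C10. Two bonds form, O4-H2 and H5-O3, and two break, N5-H5 and N2-H2. What the forecaster cannot see is how high the barrier stands or how far each bond has stretched at the saddle point.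

So we follow its reasoning. The forecaster pictured the pyridone in a cyclic arrangement, with both protons partly engaged in the reactants. The forecaster judged that little heavy-atom motion would be needed, and that this should keep the barrier down. The forecaster argued that charge neutralisation would repay the cost of forming the hydroxy form of the ring, and that this cost should add little to the barrier.

For the two breaking bonds the forecaster expected different amounts of stretch. The forecaster reasoned that moving H2 to O4 would quench the most basic site, and that H2 should run ahead of H5. It expected the weak contact between H2 and O4 to lengthen N2-H2 noticeably at the transition state. It expected N5-H5 to be only slightly longer there than a normal ammonium bond, and it thought that this transfer would finish beyond the barrier as the ring grew more basic.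

Now we put the calculation on the board.

Both geometries and energies were produced by OrbMol v2 (a neural network potential). Barriers start from the minimum at the start of the path, as gas-phase electronic energy; at the start of the path the molecules form a single complex.

For this step the computation returns a barrier of 7.4 kcal/mol. The blind guess of 3.0 kcal/mol for the barrier turned out 4.4 kcal/mol too low. Next comes a reaction energy of 1.3 kcal/mol, between the minima at either end, where the products lie together as one complex. The start is one located arrangement of the partners, in one conformer, which need not be the lowest.

Let us take the two new bonds. The saddle point shows O4-H2 at 1.12 Å in the transition state and an H5-O3 distance of 1.47 Å in the transition structure. The computed products carry an O4-H2 distance of 0.99 Å at the product end of the path and an H5-O3 distance of 1.00 Å at the product end of the path.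

The bond orders are Wiberg's, from GFN2-xTB. At the saddle point we find O4-H2 with a bond order of 0.54 in the transition state and H5-O3 with a bond order of 0.21. Beside these, the two carbon-oxygen bonds stand as C6-O4 with a bond order of 1.11 and O3-C10 with a bond order of 1.32. The two bonds that break carry N5-H5 with a bond order of 0.67 and N2-H2 with a bond order of 0.32.

That brings us to the lengths of those two bonds. On the N5 side the optimised structures have N5-H5 of length 1.04 Å at the path's reactant end, against an N5-H5 distance of 1.11 Å in the transition state. The guess of 1.08 Å for N5-H5 came out 0.03 Å too short. On the N2 side the matching pair is an N2-H2 distance of 1.04 Å at the path's reactant end, against an N2-H2 distance of 1.40 Å at the transition state. The guess of 1.22 Å for N2-H2 ended up 0.18 Å too short. The potential imitates ωB97M-V with def2-TZVPD. The energy of the saddle point was lowered by three tenths of a kcal/mol, a shift fitted to DFT on similar steps. Zero-point energy is not part of the electronic energies, while a hydrogen moves in this step. Not drawn is a hydrogen bond at all three points, from a hydroxyl hydrogen of the substrate to O3.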